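`CO[C:8]1=[C:9](C)[CH2:4][S:1](=O)(=O)[CH2:6]1>>CO[C:8]([C:9](C)=[CH2:4])=[CH2:6].O=[S:1]=O`

`COc1ccc([C:8]2=[C:9](C)[CH2:4][S:1](=O)(=O)[CH2:6]2)cc1>>COc1ccc([C:8]([C:9](C)=[CH2:4])=[CH2:6])cc1.O=[S:1]=O`

The pair shown is made of two reactions of a single class: from left to right as drawn, a cheletropic loss of sulfur dioxide from a 3-sulfolene to a diene each time.

The methoxy member and the 4-methoxyphenyl member start from the same kind of five-membered ring, four carbons and one sulfur, with two oxygen atoms on the sulfur and a methyl group on one carbon of the ring's double bond, and each ends in an open-chain diene beside a molecule of sulfur dioxide. Around the ring on the left-hand side, S1 is bonded to C4 and to C6, C4 to C9, C9 to C8 and C8 to C6, with the double bond between C9 and C8 and the methyl group on C9. On the right-hand side, C4-S1 and C6-S1 are gone: these two bonds break, the ring is open, and S1 stands with its two oxygen atoms as a separate molecule. Within the carbon chain, C4-C9 rises to a double bond, C8-C6 rises to a double bond and C9-C8 drops to a single bond. No new bond joins two atoms that are unbonded on the left-hand side. The one group that is changed stands on C8. In the methoxy member, C8 carries the oxygen atom of a methoxy group; in the 4-methoxyphenyl member, C8 carries a carbon of a benzene ring, with a methoxy group para to that carbon. On each side of each reaction the group is bonded to C8, an atom whose bonds change, and it stands next to C9 and C6.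

Lower means further towards the negative; at 1.0 kcal/mol or less apart, two reaction energies are too close to call; for both members the reaction energy is taken between the separate, relaxed molecules of the two sides, right-hand side less left-hand side; the four numbers rest on the structures optimised in the gas phase; what is compared throughout is the electronic reaction energy at B3LYP-D3(BJ)/def2-SVP.

In the gas phase the reaction energy of the methoxy member is 5.0 kcal/mol and that of the 4-methoxyphenyl member 11.0 kcal/mol; the difference comes to 6.0 kcal/mol, and the lower value belongs to the methoxy member.

Taken in a conductor-like polarizable continuum model of acetonitrile, the reaction energy is 8.5 kcal/mol in the methoxy member's case and 14.9 kcal/mol in the 4-methoxyphenyl member's; the methoxy member's reaction energy is the lower of the two, by 6.4 kcal/mol.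

Run the 4-methoxyphenyl member's reaction forwards and the methoxy member's backwards, on paper: the energy of that exchange is the 4-methoxyphenyl member's reaction energy less the methoxy member's.

As the medium changes, the methoxy member's reaction energy shifts by +3.5 kcal/mol, the 4-methoxyphenyl member's by +3.9 kcal/mol; the difference was +6.0 kcal/mol and becomes +6.4 kcal/mol: a change of 0.4 kcal/mol.

In this class, where 365 pairs of 285 reactions are counted, a pair's difference changes by a median of 0.5 kcal/mol, against 3.2 kcal/mol for a reaction energy alone, both as sizes; in eight pairs out of ten the change is 0.9 kcal/mol or less; ranking is possible in the gas phase for 269 pairs: in the conductor-like model of acetonitrile the ranking comes out the same in 258, opposite in none, too close to call in 11; this pair is part of that count.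

For one more pair from the class, carry the difference in the gas phase over unchanged; eight times out of ten the difference in the conductor-like model of acetonitrile lies within 0.9 kcal/mol of that; in 258 of the 269 ranked pairs the lower member stays the same; one reaction energy alone shifts by 3.2 kcal/mol in the median, at least double the 0.5 kcal/mol of a difference; the 0.9 kcal/mol reflects how the differences scatter, not how accurate the continuum model is.

The rule, applied to this pair, misses by 0.4 kcal/mol, within the 0.9 kcal/mol allowed; in the gas phase as in the conductor-like model of acetonitrile, the lower reaction energy belongs to the methoxy member.

How often such an estimate holds was counted on some computed cases of the class; for further cases it may hold less often.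

A basis as small as def2-SVP describes oxidised sulfur poorly. On the same geometries the more reliable ωB97M-V/def2-TZVP gives gas-phase reaction energies of +14.5 kcal/mol for the methoxy member and +19.9 kcal/mol for the 4-methoxyphenyl member.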